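Which groups sit on the reacting atoms of `C[S@:5](=[O:4])[CH2:3]/[CH:8]=[CH:1]/C1CCC1`? S5 carries a methyl group, the oxygen O4 and the methylene carbon C3, and it is the stereocentre of the molecule as drawn. C3 bears two hydrogens and is joined to C8. C8 bears one hydrogen and is double-bonded to C1, and that double bond is drawn E. C1 bears one hydrogen and a cyclobutyl group, a four-membered ring of carbon atoms. The methyl group and the cyclobutyl ring keep all their bonds in this step.

What stands on the two sides of the arrow? The step as drawn is `C[S@:5](=[O:4])[CH2:3]/[CH:8]=[CH:1]/C1CCC1>>C[S:5][O:4][C@@H:1](C1CCC1)[CH:8]=[CH2:3]`.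

As drawn, from left to right, this step is a [2,3]-sigmatropic rearrangement of an allylic sulfoxide or selenoxide (the Mislow-Evans type).

Which bonds change? One bond forms: C1-O4 joins the oxygen to the alkene carbon that bears the cyclobutyl group. One bond breaks: C3-S5 takes the three-carbon chain off sulfur at its methylene end. The other three bonds change their order: C8-C3 rises to a double bond, C1-C8 drops to a single bond, and S5-O4 drops to a single bond.

Which atoms make up the saddle point's ring? There the reacting atoms C1, C8, C3, S5 and O4 form a ring of five atoms.

What is new in the product? In `[CH2:3]=[CH:8][C@@H:1]([O:4][S:5]C)C1CCC1` O4 stands between S5 and C1, and sulfur bears the methyl group and O4 alone. C1 is now the drawn stereocentre, bearing O4, one hydrogen, the cyclobutyl group and C8. C3 has become the methylene end of a terminal alkene.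

Counted from the reactant at its lowest located minimum: electronic energies, gas phase, geometries from B3LYP-D3(BJ)/def2-SVP throughout.

The barrier of this step: 13.4 kcal/mol at B3LYP/def2-SVP; 12.6 kcal/mol at B3LYP-D3(BJ)/def2-SVP; the move, -0.8 kcal/mol.

The class's own record, 99 steps computed alike: a median move of -0.8 kcal/mol, eight of ten from -1.5 kcal/mol to +0.1 kcal/mol: this step lies inside that span.

In eight of ten or more of these steps the class's median, added to the barrier at B3LYP/def2-SVP, gave the barrier at B3LYP-D3(BJ)/def2-SVP to within 0.9 kcal/mol: on a next step of the class computed alike allow for that much.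

On this step itself 13.4 kcal/mol with the median added gives 12.6 kcal/mol, 0.0 kcal/mol from the 12.6 kcal/mol at B3LYP-D3(BJ)/def2-SVP: within that allowance; without the median added the miss is 0.8 kcal/mol; this step is one of the 99 steps counted. This step's barrier is better taken from ωB97M-V/def2-TZVP, which on the same geometries gives 25.0 kcal/mol.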